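Notes on this one, groups as drawn in `CO[C:7](=[O:2])[CH-:3][N+:5]#[C:9]c1ccccc1>>CO[c:7]1[o:2][c:9](-c2ccccc2)[n:5][cH:3]1`: a phenyl ring sits on C9, and C7 carries a methoxy group and a carbonyl oxygen, O2. The step drawn here, read from left to right, is a ring closure of a C-acyl nitrile ylide to an oxazole. The left side is one open chain with two formal charges: C3 bears the negative one along with one hydrogen, and N5 bears the positive one. Reading along the chain, C7 of the ester group is bonded to C3, C3 to N5, and N5 is triple-bonded to C9. O2 is terminal, double-bonded to C7, and C9 has two partners, N5 and the phenyl ring. The right side is a neutral molecule with a five-membered ring, whose members run O2, C9, N5, C3, C7. New on this side is C9-O2, which closes the ring by joining the carbonyl oxygen to C9. No bond breaks. C7-O2 drops to a single bond. C9-N5 drops from a triple to a double bond. C3-C7 gains double-bond character.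

All energies are electronic energies in the gas phase; reaction energies are differences between the reactant and the product, each at its lowest located minimum; the two levels differ in how the energy is computed, not in the structures: the geometries are those of B3LYP-D3(BJ)/def2-SVP. From B3LYP-D3(BJ)/def2-SVP to B3LYP-D3(BJ)/def2-TZVP this step's reaction energy goes from -23.9 kcal/mol to -21.3 kcal/mol: the reaction energy shifts by +2.6 kcal/mol. For this class (54 counted steps), the median shift is +2.3 kcal/mol, with eight of ten between +1.6 kcal/mol and +3.0 kcal/mol; this step is among those counted and lies inside that span. On a further step of the class, add 2.3 kcal/mol to its reaction energy at B3LYP-D3(BJ)/def2-SVP to estimate the one at B3LYP-D3(BJ)/def2-TZVP, with a margin of 0.7 kcal/mol (how far that span reaches from its median); what the margin covers is the shift's spread among the counted steps, not the error of either level. For this step the rule yields -23.9 kcal/mol plus 2.3 kcal/mol, that is -21.6 kcal/mol; the value computed at B3LYP-D3(BJ)/def2-TZVP is -21.3 kcal/mol; the difference, 0.3 kcal/mol, is inside the margin; without the median shift the two values lie 2.6 kcal/mol apart. B3LYP-D3(BJ)/def2-TZVP puts this step's reaction energy too high: on the same geometries ωB97M-V/def2-TZVP gives -31.1 kcal/mol.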